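`CC(C)[N:7]=[N+:2]=[N-:6].C1COC([C:4]#[N:8])O1`

Notes for later. One position varies in this series: the group on N7. Four groups are tried there: isopropyl, methyl, ethyl and 4-chlorophenyl.

All four members share one partner, `N#CC1OCCO1`. The isopropyl member as drawn: `CC(C)[N:7]=[N+:2]=[N-:6].C1COC([C:4]#[N:8])O1>>CC(C)[n:7]1[n:2][n:6][n:8][c:4]1C1OCCO1`. Each member starts from the same chain of three nitrogens, N7, N2 and N6, with a formal plus on N2 and a formal minus on N6. In the partner, C4 and N8 are joined by a triple bond, and C4 is bonded to the ring carbon that lies between the two oxygens. The pairing of reacting atoms is the same throughout: N7 goes to C4, N6 goes to N8. Two bonds form, N7-C4 and N6-N8, and the product has a five-membered ring of N7, N2, N6, N8 and C4. At the transition state the reacting atoms form a ring of five atoms in the isopropyl, methyl and ethyl members.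

The group that changes sits directly on N7, a reacting atom and one end of the new N7-C4 bond. N6 and N8 carry no group at all. As drawn, the members fall into two groups. In isopropyl, methyl and ethyl, N7 is bonded to a saturated carbon, which bears one, three and two hydrogens in that order. In the 4-chlorophenyl member, `[N-:6]=[N+:2]=[N:7]c1ccc(Cl)cc1`, N7 is bonded to a carbon of a six-membered ring, with the chlorine on the ring carbon across from it.

Open questions: how high is each barrier, and which other quantity changes from member to member along with it?

The level is ωB97M-V/def2-TZVP//B3LYP-D3(BJ)/def2-SVP in the gas phase, the energies are given in electronic energy and a barrier is counted from the separated molecules, unless something else is named. Start with isopropyl and methyl: the barrier in electronic energy above the separated molecules at ωB97M-V/def2-TZVP//B3LYP-D3(BJ)/def2-SVP in the gas phase for the isopropyl member, 20.9 kcal/mol, and that for the methyl member, 21.7 kcal/mol, are about the same. Now ethyl and 4-chlorophenyl: the barrier in electronic energy above the separated molecules at ωB97M-V/def2-TZVP//B3LYP-D3(BJ)/def2-SVP in the gas phase for the 4-chlorophenyl member, 22.5 kcal/mol, is higher than that for the ethyl member, 20.7 kcal/mol. Two spans go with these barriers: a range of 1.8 kcal/mol between the lowest and the highest value of the barrier in electronic energy above the separated molecules at ωB97M-V/def2-TZVP//B3LYP-D3(BJ)/def2-SVP in the gas phase in the series, and a range of 2.0 kcal/mol between the lowest and the highest value of the barrier in electronic energy above the separated molecules at B3LYP-D3(BJ)/def2-SVP in the gas phase in the series.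

What does the reaction energy do from member to member? The calculation has a reaction energy for the isopropyl member of -38.3 kcal/mol in electronic energy between the separate, relaxed molecules of the two sides at ωB97M-V/def2-TZVP//B3LYP-D3(BJ)/def2-SVP in the gas phase. Next comes a reaction energy for the ethyl member of -37.6 kcal/mol in electronic energy between the separate, relaxed molecules of the two sides at ωB97M-V/def2-TZVP//B3LYP-D3(BJ)/def2-SVP in the gas phase. Beside it stands a reaction energy for the methyl member of -37.0 kcal/mol in electronic energy between the separate, relaxed molecules of the two sides at ωB97M-V/def2-TZVP//B3LYP-D3(BJ)/def2-SVP in the gas phase. And there is a reaction energy for the 4-chlorophenyl member of -33.6 kcal/mol in electronic energy between the separate, relaxed molecules of the two sides at ωB97M-V/def2-TZVP//B3LYP-D3(BJ)/def2-SVP in the gas phase.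

Now the geometry. How long is the N6-N8 contact at the transition state in each member? In rising order of the length of N6-N8 at the transition state: the 4-chlorophenyl member, 2.08 Å; the methyl member, 2.16 Å, and the ethyl member, 2.18 Å, and the isopropyl member, 2.18 Å, about the same. What about the other new bond? The optimised structures have N7-C4 at 1.89 Å at the transition state of the isopropyl member and N7-C4 at 1.90 Å at the transition state of the ethyl member. The remaining two have N7-C4 at 1.90 Å at the transition state of the methyl member and N7-C4 at 1.93 Å at the transition state of the 4-chlorophenyl member.

How far has each new bond come at that point? The bond orders are of Wiberg's kind, in the IAO basis, at B3LYP-D3(BJ)/def2-SVP. The transition state is early in all four members. For isopropyl, N7-C4 stands at 33% of its change in bond order at the transition state of the isopropyl member, and N6-N8 stands at 24% of its change in bond order. For ethyl, N7-C4 stands at 33% of its change in bond order at the transition state of the ethyl member, and N6-N8 stands at 24% of its change in bond order. For methyl, N7-C4 stands at 33% of its change in bond order at the transition state of the methyl member, and N6-N8 stands at 25% of its change in bond order. For 4-chlorophenyl, N7-C4 stands at 33% of its change in bond order at the transition state of the 4-chlorophenyl member, and N6-N8 stands at 28% of its change in bond order. One fact belongs to this member alone: N7-C4 and N6-N8 are about equally far along at the transition state of the 4-chlorophenyl member.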